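`[O:7]=[CH2:1].C[CH2:2][C:3](C)(N)[NH2:6]`

Two amino groups and a methyl group sit on C3, and its fourth neighbour is C2, the methylene end of an ethyl group: `[O:7]=[CH2:1].C[CH2:2][C:3](C)(N)[NH2:6]>>[H]/[N:6]=[C:3](\C)N.C[CH2:2][CH2:1][OH:7]`. A carbon-carbon bond forms, a hydrogen-oxygen bond forms, a carbon-carbon bond breaks, a hydrogen-nitrogen bond breaks, a carbon-nitrogen single bond becomes a double bond and a carbon-oxygen double bond becomes a single bond: this pattern the step shares with the other members of its class, steps that start from two molecules, all from a public data set, all recomputed at one level. Membership goes by the changing bonds and by which of them share an atom, not by what else the molecules bear; the largest member has 10 non-hydrogen atoms.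

The small partner is formaldehyde: C1 bears two hydrogens and a double bond to O7. The large partner is a geminal diamine on a four-carbon chain: C3 is the second carbon of that chain, N6 is one of its two amino nitrogens, and H6 is one of the two hydrogens on N6. Two bonds break and two form. C2-C3 breaks, and C2 with its methyl group goes over to the formaldehyde carbon: C1-C2 forms. N6-H6 breaks, and H6 goes to the formaldehyde oxygen: O7-H6 forms. C3-N6 rises to a double bond, and C1-O7 drops to a single bond. At the saddle point the reacting atoms form a ring of six atoms, C1, C2, C3, N6, H6 and O7 in that sequence. New in the products: C3 bears its methyl group, the other amino group and the double bond to N6, which holds one hydrogen, in the amidine `[H]/N=C(\C)N`; C1 bears the ethyl group and two hydrogens, and O7 is a hydroxyl oxygen, in the alcohol `CCCO`.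

Both barriers count from the separated molecules, at B3LYP-D3(BJ)/def2-SVP, with geometries and harmonic frequencies of that level, as ideal gases at 298.15 K and 1 atm each; in this class two molecules meet at the saddle point. From electronic to Gibbs free energy a barrier adds three changes: zero-point energy, thermal enthalpy, and entropy times minus the temperature. In free energy the barrier of this step reads 53.5 kcal/mol, in electronic energy 42.3 kcal/mol: they differ by the correction, +11.2 kcal/mol. Two molecules become one unit at the saddle point, so free motion turns into vibration: the entropy term alone comes to +11.3 kcal/mol. Counted over 92 of the class's steps, the correction has a median of +11.3 kcal/mol; the middle four fifths reach from +9.6 kcal/mol to +12.6 kcal/mol; the step told here lies inside that range. The rule to carry over: electronic barrier plus 11.3 kcal/mol gives the barrier in free energy, within 1.7 kcal/mol for at least four in five counted steps. The rule's answer for this step is 53.6 kcal/mol, the calculated barrier 53.5 kcal/mol; they part by 0.1 kcal/mol: inside the margin. On the same geometries the more reliable ωB97M-V/def2-TZVP gives this step an electronic barrier of 53.7 kcal/mol.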